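Reading the labels in `CC(=O)[N-:3]/[N+:7](C)=[N:8]/C.FC(F)[C:5]#[CH:9]>>CC(=O)[N:3]1[N:7](C)[N:8](C)[CH:9]=[C:5]1C(F)F`, the bonds to be made join N8 to C9 and N3 to C5, and the bonds that give up bond order are N8-N7 and C9-C5. The step drawn here, read from left to right, is a 1,3-dipolar cycloaddition of an azimine to an alkyne.

The azimine is `C/[N:8]=[N+:7](\C)[N-:3]C(C)=O`, a chain of three nitrogens. N3, at one end, carries the acetyl group and the formal negative charge. N7, in the middle, carries a methyl group and the formal positive charge. N8, at the other end, carries a methyl group and is joined to N7 by a double bond. The alkyne is `[CH:9]#[C:5]C(F)F`. Its triple bond runs between C5, which carries the difluoromethyl group, and C9, the terminal carbon, which carries one hydrogen.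

The two ends of the nitrogen chain take up the two alkyne carbons. N8-C9 forms, joining the methyl-bearing end of the chain to the carbon with the hydrogen. N3-C5 forms, joining the acetyl-bearing end to the carbon with the difluoromethyl group. N8-N7 drops to a single bond. C9-C5, a triple bond in the alkyne, drops to a double bond. Nothing leaves: every atom of the two reactants stays in the one product, `CC(=O)[N:3]1[C:5](C(F)F)=[CH:9][N:8](C)[N:7]1C`. What is new in it is a five-membered ring of three nitrogens and two carbons, with its one double bond between C9 and C5 and with the formal charges of the azimine gone.

Electronic energies in the gas phase, barriers from the separated molecules; both levels on geometries from B3LYP-D3(BJ)/def2-SVP. Between B3LYP-D3(BJ)/def2-SVP and ωB97M-V/def2-TZVP this step's barrier moves by +7.6 kcal/mol: from 4.6 kcal/mol to 12.2 kcal/mol. Of its class 255 steps are computed alike: for them that move has a median of +6.0 kcal/mol, and eight of ten lie between +3.8 kcal/mol and +7.3 kcal/mol: this step lies over the upper end of that span. Add the class's median to a barrier at B3LYP-D3(BJ)/def2-SVP: in eight of ten or more of these steps the sum lay within 2.2 kcal/mol of the barrier at ωB97M-V/def2-TZVP; on a next step of the class allow for as much. Held against this step: the sum, 10.6 kcal/mol, lies 1.6 kcal/mol from the barrier at ωB97M-V/def2-TZVP, 12.2 kcal/mol: inside the allowance.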